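`CC(C)C[C:3](c1ccc(OC(F)F)c(O[C@@H]2CCOC2)c1)=[O:2].[RuH:4]<-1<-2<-3<-4<-5<-6([N](CC[NH2:6]1)S(=O)(=O)C)<-[cH]1[c]6(C)[cH]5[cH]4[c]3([cH]12)C(C)C`

On both sides of this step the cymene ring stays on Ru4, the mesyl group stays on its nitrogen, the isobutyl group stays on C3, and the aryl ring keeps its difluoromethoxy and oxolanyl ether groups. Your question was how steep the step is, and the answer starts from the drawing: `CC(C)C[C:3](c1ccc(OC(F)F)c(O[C@@H]2CCOC2)c1)=[O:2].[RuH:4]<-1<-2<-3<-4<-5<-6([N](CC[NH2:6]1)S(=O)(=O)C)<-[cH]1[c]6(C)[cH]5[cH]4[c]3([cH]12)C(C)C>>CC(C)C[C@H:3](c1ccc(OC(F)F)c(O[C@@H]2CCOC2)c1)[OH:2].[Ru:4]<-1<-2<-3<-4<-56(<-[c]7([cH]5[cH]4[c]3(C(C)C)[cH]2[cH]71)C)[NH:6]CC[N]6S(C)(=O)=O`. Arrows in the drawing mark atoms through which ligands lend electrons to the metal, and neighbouring carbons with arrows are held side-on as one unit. The two molecules make up one complex at the start and at the end. In the starting complex Ru4 bears cymene and a mesylated ethylenediamine. Ru4 also carries H4 and N6, N6 carries H6, and C3 and O2 make up the carbonyl of the ketone. The change drawn is a transfer of two hydrogens, one from ruthenium and one from nitrogen, to a carbonyl group. By the drawing, C3-H4 and O2-H6 form while Ru4-H4 and N6-H6 break. The source of both energies and geometries is a neural network potential named OrbMol v2. Keep the drawing in view while you read a forecast of the step.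

The forecaster saw the structures, the type of step, the method and a remark on the start, and no number. The forecaster reasoned that the electron-rich cymene ring and the anionic sulfonamide nitrogen pushed H4 off the metal, while the mesyl group tempered that push and made H6 fairly acidic. It judged the ketone a modest acceptor, with C3 less electrophilic than in a plain aryl ketone, though that comparison is probably mistaken, as the para difluoromethoxy and meta oxolanyl ether groups are on balance slightly electron-withdrawing. It pictured the start as a hydrogen-bonded complex, with the aryl ring leaning over the cymene ring in an attractive contact that lasted through the saddle point. It reasoned that the carbonyl paid part of the barrier by pyramidalising and losing conjugation, yet it judged the concerted ring-shaped arrangement cheap. It expected the hydride to move first and the proton to follow almost without a barrier, leaving C3-H4 substantially formed and Ru4-H4 stretched. It also expected nitrogen donation into the metal to help the end of the step, with lost conjugation leaving that end slightly uphill.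

Now for the calculation, beginning at the top of the climb. In the arrangement computed, the aromatic ring on C3 faces the ring ligand of Ru4. At the transition state C3-H4 reads 1.22 Å, and Ru4-H4 is 1.97 Å at the saddle point. At the saddle point O2-H6 reads 1.36 Å, and N6-H6 is 1.16 Å at the saddle point. At the saddle point O2-C3 measures 1.33 Å, and Ru4-N6 measures 2.10 Å in the transition structure. The angle Ru4-H4-C3 measures 147° in the transition state, and the angle N6-H6-O2 measures 167° at the saddle. The hydride still bridges metal and carbon at the transition state, nearer to carbon, while the proton is on the move. The guess for C3-H4 in the transition state, 1.50 Å, was 0.28 Å too long, and the forecast of 1.74 Å for Ru4-H4 at the transition state turned out 0.23 Å too short. A stop on the way, at an ion pair in which only the hydride has moved, is not ruled out by this method, and it would mean a second saddle point. No bond lengths are given for the start and the end, as too few were checked.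

That covers the geometry, and your answer lies in the energies. OrbMol v2 was fitted to ωB97M-V/def2-TZVPD, and a small network taught at that level on like steps corrected its electronic energies. The electronic energies include no zero-point energy, while a hydrogen moves in this step. Gas-phase electronic energy is meant, measured from the starting minimum. The step takes a climb of 17.5 kcal/mol to the saddle point. One conformer and arrangement of the partners was followed, and a lower one may exist. On the barrier the forecaster said 8.0 kcal/mol, which is 9.5 kcal/mol too low. The step ends 6.2 kcal/mol above its start. That leaves 11.3 kcal/mol for the reverse step. On end minus start the forecaster named 3.0 kcal/mol, which is 3.2 kcal/mol too low. Only this step of the cycle was calculated.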